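Student: How close can one come to the barrier and the saddle-point geometry of this rearrangement by looking at the structures alone?

Let me begin with what the forecaster had in hand. It saw the reactant `C[C@H:6]([O:4]N)[C@@H:2](N)[CH2:5]O` and the product `C[C@@H:6]([CH2:5]O)[C@H:2](N)[O:4]N`, the list of bonds that change, and the level and medium of the calculation. It saw no energy, no distance and no bond order. From the drawings anyone can read the following. C2 and C6 are neighbours and stay bonded throughout. C2 carries an amino group and the hydroxymethyl carbon C5; C6 carries a methyl group and the aminooxy oxygen O4. In the product the two groups have swapped places. C2-C5 breaks and C6-C5 forms, while C6-O4 breaks and C2-O4 forms. The reacting atoms C2, C6, C5 and O4 make a ring of four atoms at the transition state.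

Now the reasoning. The forecaster pictured both groups migrating in a single event across the bond between C2 and C6. It reasoned that a double shift of this kind is thermally restricted and should cost a lot. It thought that the lone pairs of O4 could help the oxygen to bridge, and that the amino group on C2 could ease the departure of C5. The forecaster judged that these helps would take off only a small part of the cost, since two bonds would break with only partial return from the two new ones. On the position of the saddle point, the forecaster argued that reactant and product differ only in which carbon bears which group, so the reaction should be close to thermoneutral and the transition state should lie centrally. For the two carbon-carbon distances, it expected both to be stretched beyond a normal single bond and alike in size. It expected the breaking one to be slightly the shorter, because the hydroxymethyl group should trail the oxygen a little in bridging.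

Let us go through the results, geometry to begin with. The optimised reactant has a C2-C5 distance of 1.53 Å at the reactant end of the path and a C6-O4 distance of 1.43 Å. At the saddle point the migrating carbon stands between its two partners, and the new contact shows a C6-C5 distance of 2.15 Å at the transition state. The forecast of 2.12 Å for C6-C5 was 0.03 Å too short, which counts as a hit. The old contact of the same carbon shows a C2-C5 distance of 2.23 Å. For this bond, the forecast of 2.05 Å for C2-C5 was 0.18 Å too short. The oxygen side of the ring has a C6-O4 distance of 2.18 Å and a C2-O4 distance of 2.50 Å.

How far has each bond come at that point? A word on definitions: the bond orders are of Wiberg's kind, in the IAO basis and the charges are IAO charges, at B3LYP-D3(BJ)/def2-SVP. Of the breaking pair, C6-O4 has made 80% of its change in bond order at the transition state, and C2-C5 has made 73% of its change in bond order. Of the forming pair, C6-C5 has made 35% of its change in bond order, and C2-O4 has made 5% of its change in bond order. Across the ring, the four forming and breaking bonds have made 48% of their change in bond order on average. As to where the saddle point lies on the path, the blind forecast that the transition state would be central holds: the saddle point is central.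

The oxygen is worth a look on its own. It carries a charge of -0.34 e on O4 at the reactant end of the path and a charge of -0.63 e on O4 at the transition state.

That leaves the energies, and a convention comes with them: unless something else is named, an energy here is an electronic energy at M06-2X/def2-TZVP on geometries from B3LYP-D3(BJ)/def2-SVP in the gas phase, and a barrier is counted from the minimum at the reactant end of the path. Between the two ends the computation yields a reaction energy of -6.2 kcal/mol in electronic energy between the minima at the two ends of the path at M06-2X/def2-TZVP//B3LYP-D3(BJ)/def2-SVP in the gas phase. The climb to the four-membered saddle point comes out as an 86.4 kcal/mol barrier in electronic energy above the minimum at the reactant end of the path at M06-2X/def2-TZVP//B3LYP-D3(BJ)/def2-SVP in the gas phase. Set against that value, the blind forecast of 52.0 kcal/mol for the barrier in electronic energy above the minimum at the reactant end of the path at M06-2X/def2-TZVP//B3LYP-D3(BJ)/def2-SVP in the gas phase was 34.4 kcal/mol too low.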